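`Fc1c(F)c(F)c(/[C:9]([CH:5]=[CH2:7])=[CH:10]/[CH:6]=[CH:1]\[CH3:3])c(F)c1F>>Fc1c(F)c(F)c([C:9](=[CH:5]/[CH3:7])/[CH:10]=[CH:6]\[CH:1]=[CH2:3])c(F)c1F`

`CCOC(=O)/[C:9]([CH:5]=[CH2:7])=[CH:10]/[CH:6]=[CH:1]\[CH3:3]>>CCOC(=O)[C:9](=[CH:5]/[CH3:7])/[CH:10]=[CH:6]\[CH:1]=[CH2:3]`

Taken from left to right as drawn, the one reaction is a [1,7]-sigmatropic hydrogen shift and so is the other.

Both reactions are built on one chain of seven carbons, in the order C3, C1, C6, C10, C9, C5, C7, and the same bonds change in both. The left-hand sides of the pentafluorophenyl member and the ethoxycarbonyl member read alike: C3 is a methyl end bearing H3, C7 is a methylene end, and the double bonds of the chain lie between C1 and C6, between C10 and C9, and between C5 and C7. On the right-hand sides, C3 is the methylene end and C7 is the methyl end bearing the former H3. H3-C7 is the new bond, and H3-C3 is lost. Along the chain, C3-C1, C6-C10 and C9-C5 are double on the right-hand side, where C1-C6, C10-C9 and C5-C7 are single.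

The one thing changed from one member to the other is the group on C9. In the pentafluorophenyl member it is a benzene ring with five fluorines, bound to C9 through the one ring carbon that bears no fluorine. In the ethoxycarbonyl member it is an ester group, bound to C9 through its carbonyl carbon. On each side the group sits on C9, an atom in two of the bonds that change, C10-C9 and C9-C5. C5 alone stands between C9 and C7, and C10, C6 and C1 stand between C9 and C3.

Lower means more negative or less positive, and a lower member is named only where the two differ by more than 1.0 kcal/mol; for both members the reaction energy is taken between the reactant and the product, each at its lowest located minimum, right-hand side less left-hand side; the reaction energies compared are electronic ones, for the gas phase; the four numbers rest on the structures optimised at B3LYP-D3(BJ)/def2-SVP.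

Taken at B3LYP/def2-SVP, the reaction energy is 3.1 kcal/mol in the pentafluorophenyl member's case and 1.6 kcal/mol in the ethoxycarbonyl member's; the two differ by 1.5 kcal/mol, with the ethoxycarbonyl member the lower.

At B3LYP-D3(BJ)/def2-SVP, 2.3 kcal/mol is computed as the reaction energy of the pentafluorophenyl member, 0.6 kcal/mol as that of the ethoxycarbonyl member: a difference of 1.7 kcal/mol, and the ethoxycarbonyl member lies lower.

Run the ethoxycarbonyl member's reaction forwards and the pentafluorophenyl member's backwards, on paper: the energy of that exchange is the ethoxycarbonyl member's reaction energy less the pentafluorophenyl member's.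

The step from B3LYP/def2-SVP to B3LYP-D3(BJ)/def2-SVP changes the reaction energy of the pentafluorophenyl member by -0.8 kcal/mol and that of the ethoxycarbonyl member by -1.0 kcal/mol: the difference goes from -1.5 kcal/mol to -1.7 kcal/mol, a change of 0.2 kcal/mol.

In this class, where 164 pairs of 66 reactions are counted, a pair's difference changes by a median of 0.3 kcal/mol, against 1.1 kcal/mol for a reaction energy alone, both as sizes; in eight pairs out of ten the change is 0.7 kcal/mol or less; of 92 pairs with a lower member at B3LYP/def2-SVP, that member is still the lower at B3LYP-D3(BJ)/def2-SVP in 82, the other one in none, and the call is too close in 10; this pair is part of that count.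

On a further pair from this class, estimate the difference at B3LYP-D3(BJ)/def2-SVP by the one at B3LYP/def2-SVP; eight times out of ten the two lie within 0.7 kcal/mol; the lower member stays the lower in 82 of 92 pairs that can be ranked; the 0.3 kcal/mol of a difference compares with 1.1 kcal/mol for a reaction energy on its own: at least double; the 0.7 kcal/mol reflects how the differences scatter, not how accurate either level is.

This pair: a change of 0.2 kcal/mol in the difference, within the 0.7 kcal/mol that covers eight pairs in ten; and the ethoxycarbonyl member keeps the lower reaction energy from B3LYP/def2-SVP to B3LYP-D3(BJ)/def2-SVP.

How often such an estimate holds was counted on some computed cases of the class; for further cases it may hold less often.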